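In `C=C/[C:3](C)=[CH:7]/[N:4]=C(/C)O` the reacting atoms lie in one short chain. C3 carries a methyl group and a vinyl group and is drawn with a double bond to C7. C7 bears one hydrogen and is singly bonded to the nitrogen N4. N4 is in turn doubly bonded to a carbon that holds a methyl group and a hydroxyl group. N4 and C3 are thus both neighbours of C7, separated by that one atom only.

The product `[H]/[O+]=C(/C)[N:4]1[CH-:7][C@@:3]1(C)C=C` has the bond C3-N4 as a new bond, so a ring of three atoms closes, made of N4, C7 and C3. In the same step C3-C7 drops to a single bond, as does the double bond from N4 to the carbon that holds the hydroxyl group. As drawn, C7 ends as a carbon with a formal negative charge and the oxygen of the former hydroxyl group with a formal positive charge, now doubly bonded to its carbon. C3 becomes a stereocentre that keeps its methyl and vinyl groups. The neutral chain is therefore converted into a ring with two separated formal charges.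

The saddle point of this ring closure and the minima on both sides of it were optimised at B3LYP-D3(BJ)/def2-SVP, and the other levels are single points on those structures. How high is the barrier of the closure at the level of the geometries? What do the two other levels give for it, and what for the reaction energy? By how much does each of them differ from the geometry's own level?

A convention comes before any energy: what follows is electronic energy at B3LYP-D3(BJ)/def2-SVP in the gas phase wherever nothing else is named, with each barrier counted from the minimum at the reactant end of the path.

For the barrier, keeping the structures of the saddle point and of the minima on both sides as B3LYP-D3(BJ)/def2-SVP gave them, the barrier in electronic energy above the minimum at the reactant end of the path in the gas phase is 83.7 kcal/mol at B3LYP-D3(BJ)/def2-SVP, 84.0 kcal/mol at B3LYP/def2-SVP and 85.3 kcal/mol at M06-2X/def2-TZVP.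

The reaction energies are taken level by level. The geometry's own level yields a reaction energy in electronic energy between the minima at the two ends of the path at B3LYP-D3(BJ)/def2-SVP in the gas phase that comes to 68.9 kcal/mol. Next stands a reaction energy in electronic energy between the minima at the two ends of the path at B3LYP/def2-SVP//B3LYP-D3(BJ)/def2-SVP in the gas phase that comes to 70.2 kcal/mol. The third level returns a reaction energy in electronic energy between the minima at the two ends of the path at M06-2X/def2-TZVP//B3LYP-D3(BJ)/def2-SVP in the gas phase that comes to 65.5 kcal/mol.

The shifts of the barrier come in the same order of levels. For the second level, set against B3LYP-D3(BJ)/def2-SVP, B3LYP/def2-SVP//B3LYP-D3(BJ)/def2-SVP moves the barrier, counted from the minimum at the reactant end of the path, by 0.3 kcal/mol, which counts as about the same, both in electronic energy in the gas phase. For the third, set against B3LYP-D3(BJ)/def2-SVP, M06-2X/def2-TZVP//B3LYP-D3(BJ)/def2-SVP raises the barrier, counted from the minimum at the reactant end of the path, by 1.6 kcal/mol, both in electronic energy in the gas phase.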